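I look at the two reactants, `N[CH:7]1CC1C=O` and `O=[C:4]=[NH:9]`, and I retell what a forecaster made of them with nothing else in hand. The forecaster pictured one four-membered arrangement of the reacting atoms. The forecaster saw no base and no acid, and it reasoned that the hydrogen could not be handed over separately.

Let me fix the bookkeeping myself. The product is `N[C:7]1([C:4](=O)[NH2:9])CC1C=O`. C7-C4 forms. N9-H7 forms. C7-H7 breaks. The four atoms C7, C4, N9 and H7 make the ring. I commit to that and go on.

Next, the height. The forecaster reasoned that the hydrogen on a three-membered ring carbon would be bound strongly. It thought that the amino group on that carbon should help the transfer somewhat, and it thought that the aldehyde group next door should pull the other way. The forecaster judged that neither effect would count for much. The forecaster argued that the four-centred shape would force a badly bent hydrogen transfer with poor overlap. A high barrier was therefore expected.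

Next, the position. The forecaster reasoned that the product should be the more stable side, since two strong new bonds would replace one old bond and a weaker pi bond. It thought that this should pull the transition state toward the reactants, but it thought that the high barrier would keep it central. The hydrogen was expected to sit about evenly between C7 and N9, and both distances were expected to be stretched. The forecaster expected the old bond to be slightly longer than the new one.

That is the forecast. Now the calculation.

The saddle point and the energies are the RGD1 data set's: electronic energies at B3LYP-D3/TZVP in the gas phase, each side as the set optimised it, each molecule on its own. The set assigned the saddle point to this reaction with a trained classifier and reports no path followed from it at a DFT level. Bond orders (Wiberg, IAO basis) and IAO charges are ours, at B3LYP-D3(BJ)/def2-SVP on the set's geometries.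

I take the geometry of the four-membered ring. The saddle point shows C7-C4 at 1.80 Å and N9-H7 at 1.44 Å and C7-H7 at 1.28 Å at the transition state. The guess that the old C7-H7 bond would be slightly longer than the new N9-H7 bond does not hold: it is the shorter of the two. I want bond orders beside the lengths. The calculation gives a C7-C4 bond order of 0.53 and a C7-H7 bond order of 0.40. For the bond to nitrogen it gives an N9-H7 bond order of 0.30. The cumulene bond belongs to the ring too, and the calculation gives a C4-N9 bond order of 1.51.

How far has each bond come? On the two bonds at C7: C7-C4 has made 58% of its change in bond order, and C7-H7 has made 57% of its change in bond order. On the bond to nitrogen: N9-H7 has made 33% of its change in bond order. Over all three: on average the three forming and breaking bonds stand at 49% of their change in bond order. The calculation also gives a synchronicity of 0.83 at the transition state.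

A look at the charges. On the hydrogen and its new partner the calculation gives a charge of 0.32 e on H7 at the transition state and a charge of -0.59 e on N9. On the two carbons it gives a charge of -0.04 e on C7 and a charge of 0.47 e on C4.

Now the energies. The calculation gives a barrier above the separate reactants that comes to 61.7 kcal/mol. For the whole step it gives a reaction energy of -21.2 kcal/mol. For the way back it gives a reverse barrier above the product that comes to 82.9 kcal/mol.

I go through the verdicts one at a time. On the height: the blind forecast of 44.0 kcal/mol for the barrier came out 17.7 kcal/mol too low. On the position: the blind forecast that the transition state would be central holds: the transition state is central. On the forming bond to hydrogen: the blind forecast of 1.32 Å for N9-H7 at the transition state came out 0.12 Å too short, which counts as a hit. On the breaking bond to hydrogen: the forecast of 1.38 Å for C7-H7 came out 0.10 Å too long, which counts as a hit.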